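What sits on the reacting atoms of each molecule as drawn? In `C[C:9]#[N+:5][O-:7]` a methyl group stands on C9, and C9 is triply bonded to N5. N5 carries the formal positive charge. O7 is bonded to N5 alone and carries the formal negative charge. N5 and O7 bear no other group.

And the partner? In `CC(C)N(C)[C:3]#[N:1]` a cyano group holds C3 and N1, joined by a triple bond. C3 bears an amine nitrogen, and that nitrogen in turn bears a methyl group and an isopropyl group. N1 is a terminal atom with no substituent and no formal charge.

How do the two molecules connect? The reaction as drawn is `C[C:9]#[N+:5][O-:7].CC(C)N(C)[C:3]#[N:1]>>CC(C)N(C)[c:3]1[o:7][n:5][c:9](C)[n:1]1`. As drawn, from left to right, this step is a 1,3-dipolar cycloaddition of a nitrile oxide to a nitrile.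

Which new bonds does that ask for? Two bonds form. C9-N1 joins the carbon that bears the methyl group to the nitrogen end of the cyano group. O7-C3 joins the oxygen to the cyano carbon that bears the amine nitrogen.

What becomes of the two triple bonds? C9-N5 and N1-C3 are both triple in the reactants, and each drops to a double bond in the ring as written with localised bonds. N5 and O7 stay bonded to each other.

What is new in the product? `C[c:9]1[n:5][o:7][c:3](N(C)C(C)C)[n:1]1` has no formal charges left. It carries a new five-membered ring of two carbons, two nitrogens and one oxygen, with the methyl group on C9 and the amine nitrogen on C3 as its two substituents.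

Both barriers are electronic energies in the gas phase, counted from the separated molecules, on geometries from B3LYP-D3(BJ)/def2-SVP. At M06-2X/def2-TZVP this step's barrier is 14.8 kcal/mol, at ωB97M-V/def2-TZVP 11.9 kcal/mol: a move by -2.9 kcal/mol. The class's own record, 32 steps computed alike: a median move of -2.9 kcal/mol, eight of ten from -3.2 kcal/mol to -2.4 kcal/mol: this step lies inside that span. A next step of this class computed alike: its barrier at M06-2X/def2-TZVP plus the class's median, give or take 0.5 kcal/mol, is what to expect at ωB97M-V/def2-TZVP: it held in eight of ten or more of these steps. For this step the sum is 11.9 kcal/mol and the barrier at ωB97M-V/def2-TZVP 11.9 kcal/mol: 0.0 kcal/mol apart, within the allowance; taken as it is, the barrier at M06-2X/def2-TZVP misses that at ωB97M-V/def2-TZVP by 2.9 kcal/mol; this step is one of the 32 steps counted.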